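`C/[N:1]=[N+:8](\C)[N-:6]C(=O)CC#N.CO[C:4]#[CH:3]`

Five atoms make up the ring I have to follow: N1, N8, N6, C4 and C3. Three come from one partner, two from the other. I write the step out. `C/[N:1]=[N+:8](\C)[N-:6]C(=O)CC#N.CO[C:4]#[CH:3]>>CO[C:4]1=[CH:3][N:1](C)[N:8](C)[N:6]1C(=O)CC#N` As drawn, from left to right, this step is a 1,3-dipolar cycloaddition of an azimine to an alkyne.

I read the left side first. The chain N1, N8, N6 is the partner with three nitrogens. N1 carries a methyl group. N8 carries the other methyl group and the formal positive charge. N6 carries the formal negative charge and a carbonyl group. The carbonyl carbon bears a methylene, and the methylene a cyano group. Now the other partner. C4 and C3 are joined by a triple bond. C4 carries the methoxy group. C3 carries a hydrogen.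

Next the right side. N1 is now bonded to C3, and N6 to C4, so the ring closes. Two bonds form: N1-C3 and N6-C4. No bond is drawn as breaking. N1-N8 is drawn double on the left and drops to a single bond. C3-C4 is a triple bond on the left and a double bond in the ring. N8-N6 is drawn single on both sides. The formal charges are gone on the right. The methoxy group ends up on the ring carbon next to N6. The carbonyl side chain stays on N6, drawn alike on both sides. That settles what the drawing can tell me. The rest I take from the calculation.

I need the terms for that. Unless something else is named, an energy here is an electronic energy at B3LYP-D3(BJ)/def2-SVP in the gas phase, and a barrier is counted from the complex of the two partners. The bond orders are of Wiberg's kind, in the IAO basis and the charges are IAO charges.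

Where on the path does the transition state lie? The transition state comes at 36% of the stretch of the path in which the bonds change. Two distances show me the ring there: N1-C3 and N6-C4. 36% into the stretch of the path in which the bonds change, the electronic energy at B3LYP-D3(BJ)/def2-SVP in the gas phase stands at 14.1 kcal/mol above the complex of the two partners; N1-C3 is 2.05 Å long (bond order 0.38), N6-C4 is 2.41 Å long (0.20).

How high is that saddle point? The climb comes out as a barrier of 14.1 kcal/mol in electronic energy above the complex of the two partners at B3LYP-D3(BJ)/def2-SVP in the gas phase. Beside it stands a barrier of 19.4 kcal/mol in electronic energy above the complex of the two partners at ωB97M-V/def2-TZVP//B3LYP-D3(BJ)/def2-SVP in the gas phase.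

How far have the bond changes come at the transition state? Judged by how far the bond changes have come at the transition state, 28% on average (under 40% early, over 60% late), the transition state is early; the per cent of the stretch says where it lies on the way, which is another measure. The path has a single stage.

I stay with the same two bonds, N1-C3 and N6-C4, and move on along the path. 97% into the stretch of the path in which the bonds change, the electronic energy at B3LYP-D3(BJ)/def2-SVP in the gas phase stands at 34.0 kcal/mol below the complex of the two partners; N1-C3 is 1.43 Å long (bond order 1.05), N6-C4 is 1.62 Å long (0.84). At 97% of that stretch the path is not yet at its end: the energy there lies 15.8 kcal/mol above the minimum at the product end of the path. The step carries a -49.8 kcal/mol reaction energy in electronic energy between the minima at the two ends of the path at B3LYP-D3(BJ)/def2-SVP in the gas phase.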